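In `[CH2:2]=[S+:3][O-:7]` the sulfur S3 stands between a methylene end, C2, and an oxygen, O7, and the drawing puts a formal positive charge on S3 and a formal negative charge on O7. The partner `c1cncc([C:6]#[CH:9])c1` is a terminal alkyne: C9 carries one hydrogen, and C6 carries a pyridine ring, with one ring carbon between the point of attachment and the ring nitrogen. Each end of the three-atom unit can reach either alkyne carbon, so the two molecules can meet in two orientations. On the substituted carbon at carbon path, C2-C6 and O7-C9 form, and the product is `[CH:9]1=[C:6](c2cccnc2)[CH2:2][S:3][O:7]1`. On the substituted carbon at oxygen path, C2-C9 and O7-C6 form, and the product is `[CH:9]1=[C:6](c2cccnc2)[O:7][S:3][CH2:2]1`. On both paths C6-C9 drops to a double bond and C2-S3 drops to a single bond. At the transition state of either path the reacting atoms form a ring of five atoms.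

The forecaster reasoned that C2 would be the soft, nucleophilic end with the larger frontier coefficient. It reasoned that O7 would be hard, small and poor at early bond formation. The forecaster thought that C9 would carry the larger coefficient in the empty orbital and would be the open end of the alkyne. C6 should be able to stabilise developing charge or radical character through conjugation with the ring. Pairing C2 with C9 would put the nucleophilic carbon on the alkyne end with the larger coefficient and would leave O7 to close onto C6. The forecaster argued that the barrier would reflect the bond from C2 and would not reflect the product. The forecaster expected that the substituted carbon at oxygen path would have the lower barrier, and that the gap would be that of a combined regiochemical preference.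

What follows is electronic energy at ωB97M-V/def2-TZVP on geometries from B3LYP-D3(BJ)/def2-SVP in the gas phase wherever nothing else is named, with each barrier counted from the separated molecules. The blind forecast that the substituted carbon at oxygen path would have the lower barrier holds: the barrier in electronic energy above the separated molecules at ωB97M-V/def2-TZVP//B3LYP-D3(BJ)/def2-SVP in the gas phase on the substituted carbon at carbon path, 23.9 kcal/mol, is higher than that on the substituted carbon at oxygen path, 20.8 kcal/mol. Concerning the size of the separation, the blind forecast of 3.0 kcal/mol for the gap by which the substituted carbon at oxygen path would lie below the other, both barriers taken in electronic energy above the separated molecules at ωB97M-V/def2-TZVP//B3LYP-D3(BJ)/def2-SVP in the gas phase, came out 0.1 kcal/mol too small, which counts as a hit. In the calculation, the barrier in electronic energy above the separated molecules at ωB97M-V/def2-TZVP//B3LYP-D3(BJ)/def2-SVP in the gas phase of the substituted carbon at carbon path lies 3.1 kcal/mol above that of the substituted carbon at oxygen path. The substituted carbon at oxygen path is favoured over the substituted carbon at carbon path, of the paths computed.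

What do the two transition states look like? Bond orders are Wiberg bond orders in the IAO basis, at B3LYP-D3(BJ)/def2-SVP. The transition state is early in both paths.

Take the path that joins C2 to C6. C2-C6 stands at 30% of its change in bond order at the transition state of the substituted carbon at carbon path, and O7-C9 stands at 32% of its change in bond order. At the transition state of the substituted carbon at carbon path, O7-C9 and C2-C6 are about equally far along. On average the two forming bonds stand at 31% of their change in bond order at the transition state of the substituted carbon at carbon path.

Now take the path that joins C2 to C9. C2-C9 stands at 40% of its change in bond order at the transition state of the substituted carbon at oxygen path, and O7-C6 stands at 15% of its change in bond order. At the transition state of the substituted carbon at oxygen path, O7-C6 is less advanced than C2-C9. On average the two forming bonds stand at 27% of their change in bond order at the transition state of the substituted carbon at oxygen path.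

Set side by side, the mean share of their change in bond order that the two forming bonds have made at the transition state of the substituted carbon at oxygen path, 27%, and that at the transition state of the substituted carbon at carbon path, 31%, are about the same. For the balance between the two forming bonds, the synchronicity at the transition state of the substituted carbon at oxygen path, 0.54, is smaller than that at the transition state of the substituted carbon at carbon path, 0.98.

Each path ends in a five-membered ring that holds S3, O7, C2, C6 and C9. Between those two rings, the reaction energy in electronic energy between the separate, relaxed molecules of the two sides at ωB97M-V/def2-TZVP//B3LYP-D3(BJ)/def2-SVP in the gas phase on the substituted carbon at oxygen path, -53.1 kcal/mol, is lower than that on the substituted carbon at carbon path, -51.3 kcal/mol. For the same two saddle points, the barrier in electronic energy above the separated molecules at B3LYP-D3(BJ)/def2-SVP in the gas phase on the substituted carbon at oxygen path, 9.9 kcal/mol, is lower than that on the substituted carbon at carbon path, 13.5 kcal/mol.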